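Notes to self on this step. Start with what the forecaster could see: the drawn structures, the bonds that change, the level, the medium and what was asked. Of the calculation's numbers it saw none. The step as drawn is `C/[N:4]=[C:1](\C)[O:9][c:3]1ccccc1Br>>C[N:4]([C:1](C)=[O:9])[c:3]1ccccc1Br`. The step drawn here, read from left to right, is a Chapman rearrangement.

Reading the left side: N4 carries a methyl group and is double-bonded to C1. C1 also carries a methyl group of its own and O9. O9 is bonded to C3 of the ring, and a bromine stands on the ring atom next to C3. On the right side, C3 is bonded to N4, and O9 is a carbonyl oxygen on C1. So C3-O9 breaks and C3-N4 forms, while O9-C1 rises to a double bond and C1-N4 drops to a single bond.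

The forecaster pictured C3 held between O9 and N4 during the migration. It reasoned that the lone pair on N4 would attack C3, in an intramolecular substitution at the ipso carbon. It expected the ring to take on partial sigma-complex character with negative charge spread into it. O9 should then leave with its electron pair as the carbonyl forms. The ortho bromine should ease this by drawing electron density from C3. Against that, the forecaster judged the neutral imine nitrogen a modest nucleophile. It thought an aromatic carbon would resist tetrahedral geometry. The forecaster concluded that the partly disrupted ring would keep the transition state costly, and it reasoned its way to one figure for the barrier. Both partial bonds should be long at the saddle point. The forecaster expected C3-N4 to come out a little longer than C3-O9, with nitrogen as the larger, softer partner. The transition state should sit central between reactant and product.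

Now the climb itself. For the energies, unless something else is named, an energy here is a free energy (harmonic, 1 M) at ωB97M-V/def2-TZVP on geometries from B3LYP-D3(BJ)/def2-SVP in the gas phase, and a barrier is counted from the minimum at the reactant end of the path. In the calculation, keeping the structures of the saddle point and of the minima on both sides as B3LYP-D3(BJ)/def2-SVP gave them, the barrier in free energy (harmonic, 1 M) above the minimum at the reactant end of the path in the gas phase is 37.8 kcal/mol at B3LYP-D3(BJ)/def2-SVP, 41.1 kcal/mol at M06-2X/def2-TZVP, 38.0 kcal/mol at ωB97X-D/def2-SVP, 38.5 kcal/mol at ωB97X-D/def2-TZVP and 38.4 kcal/mol at ωB97M-V/def2-TZVP. The blind forecast of 38.0 kcal/mol for the barrier in free energy (harmonic, 1 M) above the minimum at the reactant end of the path at ωB97M-V/def2-TZVP//B3LYP-D3(BJ)/def2-SVP in the gas phase came out 0.4 kcal/mol too low, which counts as a hit. The step as a whole carries a reaction energy in free energy (harmonic, 1 M) between the minima at the two ends of the path at ωB97M-V/def2-TZVP//B3LYP-D3(BJ)/def2-SVP in the gas phase that comes to -16.7 kcal/mol.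

Next, the geometry, taking the forming bond to begin with. The optimised structures show C3-N4 at 1.43 Å at the product end of the path and C3-N4 at 1.79 Å at the transition state. The forecast of 1.95 Å for C3-N4 came out 0.16 Å too long. On the oxygen side they show C3-O9 at 1.37 Å at the reactant end of the path and C3-O9 at 1.66 Å at the transition state. The forecast of 1.90 Å for C3-O9 came out 0.24 Å too long.

How far have the bonds come at the saddle point? Here by bond order is meant the Wiberg bond order in the IAO basis, by charge the IAO charge, at B3LYP-D3(BJ)/def2-SVP. The structure carries a C3-N4 bond order of 0.53 at the transition state and a C3-O9 bond order of 0.61. Around C1 it has an O9-C1 bond order of 1.25 and a C1-N4 bond order of 1.56. The nitrogen has a charge of -0.32 e on N4 at the reactant end of the path and a charge of -0.21 e on N4 at the transition state. The oxygen has a charge of -0.33 e on O9 at the reactant end of the path and a charge of -0.38 e on O9 at the transition state. In terms of progress, C3-N4 has made 54% of its change in bond order. Likewise, C3-O9 has made 38% of its change in bond order. The two forming and breaking bonds have made 46% of their change in bond order on average. At the transition state, C3-O9 is less advanced than C3-N4. The exchange at C3 has a synchronicity of 0.83 at the transition state. Along the path the bonds change in one stage.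

Last, the place of the saddle point on the path. The blind forecast that the transition state would be central holds: the saddle point is central.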